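The bonds to be made and broken are read from the drawn step `C[C@@:5]1(c2ccccc2F)[CH:6]=[CH:2][O:1]1>>C/[C:5](c1ccccc1F)=[CH:6]/[CH:2]=[O:1]`. O1-C5 breaks, and no new pair of atoms is joined. O1-C2 rises to a double bond, C6-C5 rises to a double bond, and C2-C6 drops to a single bond. The reactant as drawn holds a ring of four atoms, and the loss of O1-C5 opens that ring. The methyl group and the fluorophenyl group stand on C5 on both sides of the arrow, and C2 ends as the carbon of an aldehyde group. The step drawn here, read from left to right, is a four-electron ring opening of a 2H-oxete.

The saddle point of this step and the minima on both sides were optimised at B3LYP-D3(BJ)/def2-SVP in the gas phase; every other level here is a single point on those geometries. How high is the barrier at the level of the optimisation? What does each single point give for the same saddle point, and how far does each stand from that first value? Unless something else is named, an energy here is an electronic energy at B3LYP-D3(BJ)/def2-SVP in the gas phase, and a barrier is counted from the reactant at its lowest located minimum.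

For the level of the optimisation, the calculation gives a barrier in electronic energy above the reactant at its lowest located minimum at B3LYP-D3(BJ)/def2-SVP in the gas phase that comes to 26.4 kcal/mol. The single points open with a barrier in electronic energy above the reactant at its lowest located minimum at B3LYP/6-31G(d)//B3LYP-D3(BJ)/def2-SVP in the gas phase that comes to 26.1 kcal/mol. Two of them then share one functional and differ in basis set. The first of this pair yields a barrier in electronic energy above the reactant at its lowest located minimum at PBE0-D3(BJ)/def2-SVP//B3LYP-D3(BJ)/def2-SVP in the gas phase that comes to 30.5 kcal/mol. The second yields a barrier in electronic energy above the reactant at its lowest located minimum at PBE0-D3(BJ)/def2-TZVP//B3LYP-D3(BJ)/def2-SVP in the gas phase that comes to 28.3 kcal/mol. Two further levels remain. One of them brings a barrier in electronic energy above the reactant at its lowest located minimum at M06-2X/def2-TZVP//B3LYP-D3(BJ)/def2-SVP in the gas phase that comes to 33.6 kcal/mol. The other brings a barrier in electronic energy above the reactant at its lowest located minimum at ωB97X-D/6-311+G(d,p)//B3LYP-D3(BJ)/def2-SVP in the gas phase that comes to 30.2 kcal/mol.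

What energy separates the two sides of the step at each level? The optimised structures give a reaction energy in electronic energy between the separate, relaxed molecules of the two sides at B3LYP-D3(BJ)/def2-SVP in the gas phase that comes to -27.6 kcal/mol. Single points on them yield a reaction energy in electronic energy between the separate, relaxed molecules of the two sides at B3LYP/6-31G(d)//B3LYP-D3(BJ)/def2-SVP in the gas phase that comes to -28.3 kcal/mol and a reaction energy in electronic energy between the separate, relaxed molecules of the two sides at PBE0-D3(BJ)/def2-SVP//B3LYP-D3(BJ)/def2-SVP in the gas phase that comes to -23.2 kcal/mol. The same geometries also give a reaction energy in electronic energy between the separate, relaxed molecules of the two sides at PBE0-D3(BJ)/def2-TZVP//B3LYP-D3(BJ)/def2-SVP in the gas phase that comes to -24.7 kcal/mol and a reaction energy in electronic energy between the separate, relaxed molecules of the two sides at M06-2X/def2-TZVP//B3LYP-D3(BJ)/def2-SVP in the gas phase that comes to -24.0 kcal/mol. The series closes with a reaction energy in electronic energy between the separate, relaxed molecules of the two sides at ωB97X-D/6-311+G(d,p)//B3LYP-D3(BJ)/def2-SVP in the gas phase that comes to -26.0 kcal/mol.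

How far, then, does each single point stand from the level of the optimisation, taken in the same order? To begin, in electronic energy in the gas phase, the change from B3LYP-D3(BJ)/def2-SVP to B3LYP/6-31G(d)//B3LYP-D3(BJ)/def2-SVP moves the barrier, counted from the reactant at its lowest located minimum, by 0.2 kcal/mol, which counts as about the same. For the next single point, in electronic energy in the gas phase, the change from B3LYP-D3(BJ)/def2-SVP to PBE0-D3(BJ)/def2-SVP//B3LYP-D3(BJ)/def2-SVP raises the barrier, counted from the reactant at its lowest located minimum, by 4.1 kcal/mol. With the basis set changed, in electronic energy in the gas phase, the change from B3LYP-D3(BJ)/def2-SVP to PBE0-D3(BJ)/def2-TZVP//B3LYP-D3(BJ)/def2-SVP raises the barrier, counted from the reactant at its lowest located minimum, by 2.0 kcal/mol. Then, in electronic energy in the gas phase, the change from B3LYP-D3(BJ)/def2-SVP to M06-2X/def2-TZVP//B3LYP-D3(BJ)/def2-SVP raises the barrier, counted from the reactant at its lowest located minimum, by 7.2 kcal/mol. Finally, in electronic energy in the gas phase, the change from B3LYP-D3(BJ)/def2-SVP to ωB97X-D/6-311+G(d,p)//B3LYP-D3(BJ)/def2-SVP raises the barrier, counted from the reactant at its lowest located minimum, by 3.8 kcal/mol.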